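`CC(=O)[N:9]1[CH:4]=[CH:5][CH2:8]1`

A: The acetyl group sits on N9, and the methylene end C8 is bonded to it: `CC(=O)[N:9]1[CH:4]=[CH:5][CH2:8]1>>CC(=O)/[N:9]=[CH:4]/[CH:5]=[CH2:8]`.

B: What else can be read off the left-hand side?

A: The reactant has a four-membered ring. C4 and C5 carry its double bond, and N9 bonds to both C4 and C8.

B: And what happens to those bonds?

A: As drawn, from left to right, this step is a ring opening of N-acyl-2-azetines to N-acyl-1-azadienes.

A: N9-C8 breaks. N9-C4 rises to a double bond, C5-C8 rises to a double bond, and C4-C5 drops to a single bond.

B: What would one have expected from the structures alone?

A: The forecaster reasoned that the acetyl group would share the nitrogen lone pair and hold back its push into the breaking bond. It expected a barrier beneath that of an all-carbon ring since a carbon-nitrogen bond beside a donor nitrogen should be weaker. It thought that a sigma bond would still have to be largely broken at the transition state. It expected the open chain to lie below the ring since the small ring would open and a conjugated chain would form. It thought that the lost delocalization in the ring would offset only part of that.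

B: How high is the saddle point, then?

A: Conventions first: the level is ωB97M-V/def2-TZVP//B3LYP-D3(BJ)/def2-SVP in the gas phase and the energies are given in electronic energy, unless something else is named; a barrier is counted from the reactant at its lowest located minimum. The calculation finds a barrier in electronic energy above the reactant at its lowest located minimum at ωB97M-V/def2-TZVP//B3LYP-D3(BJ)/def2-SVP in the gas phase that comes to 37.0 kcal/mol. The blind forecast of 28.0 kcal/mol for the barrier in electronic energy above the reactant at its lowest located minimum at ωB97M-V/def2-TZVP//B3LYP-D3(BJ)/def2-SVP in the gas phase was 9.0 kcal/mol too low.

B: What do the other kinds of energy give for the same saddle point?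

A: The next kind of energy shows a barrier in electronic energy with zero-point energy above the reactant at its lowest located minimum at ωB97M-V/def2-TZVP//B3LYP-D3(BJ)/def2-SVP in the gas phase that comes to 35.3 kcal/mol. Enthalpy brings a barrier in enthalpy above the reactant at its lowest located minimum at ωB97M-V/def2-TZVP//B3LYP-D3(BJ)/def2-SVP in the gas phase that comes to 35.1 kcal/mol. Then comes a barrier in free energy (harmonic, 1 atm) above the reactant at its lowest located minimum at ωB97M-V/def2-TZVP//B3LYP-D3(BJ)/def2-SVP in the gas phase that comes to 35.8 kcal/mol.

B: And the soft vibrations?

A: Grimme's treatment places each vibration's entropy between that of a harmonic oscillator and that of a free rotor, closer to the rotor the softer the vibration, while zero-point energy and enthalpy stay harmonic. With it we have a barrier in free energy (low modes after Grimme, 1 atm) above the reactant at its lowest located minimum at ωB97M-V/def2-TZVP//B3LYP-D3(BJ)/def2-SVP in the gas phase that comes to 35.4 kcal/mol.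

B: What about the standard state?

A: On the molar scale the entry is a barrier in free energy (low modes after Grimme, 1 M) above the reactant at its lowest located minimum at ωB97M-V/def2-TZVP//B3LYP-D3(BJ)/def2-SVP in the gas phase that comes to 35.4 kcal/mol. Its harmonic counterpart is a barrier in free energy (harmonic, 1 M) above the reactant at its lowest located minimum at ωB97M-V/def2-TZVP//B3LYP-D3(BJ)/def2-SVP in the gas phase that comes to 35.8 kcal/mol.

B: From where else can the count start?

A: The minimum at the reactant end of the path is a starting point of its own, and the count from there yields a barrier in electronic energy above the minimum at the reactant end of the path at ωB97M-V/def2-TZVP//B3LYP-D3(BJ)/def2-SVP in the gas phase that comes to 37.0 kcal/mol.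

B: Where does the step lead?

A: The path has a -10.1 kcal/mol reaction energy in electronic energy between the minima at the two ends of the path at ωB97M-V/def2-TZVP//B3LYP-D3(BJ)/def2-SVP in the gas phase. The same two minima show a -10.6 kcal/mol reaction energy in electronic energy between the minima at the two ends of the path at B3LYP-D3(BJ)/def2-SVP in the gas phase. The relaxed molecules show a -12.4 kcal/mol reaction energy in electronic energy between the separate, relaxed molecules of the two sides at ωB97M-V/def2-TZVP//B3LYP-D3(BJ)/def2-SVP in the gas phase. The blind forecast of -18.0 kcal/mol for the reaction energy in electronic energy between the separate, relaxed molecules of the two sides at ωB97M-V/def2-TZVP//B3LYP-D3(BJ)/def2-SVP in the gas phase was 5.6 kcal/mol too low.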